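`Cl/[CH:8]=[CH:6]/[CH:7]=[CH2:5].COC(=O)[C:2](F)=[CH2:9]`

The bonds of this step change within a ring of six atoms at the saddle point: C5, C7, C6 and C8 of the chlorodiene `C=C/C=C/Cl`, held s-cis, and C2 and C9 of the fluoroacrylate `C=C(F)C(=O)OC`. Written with labels, the step is `Cl/[CH:8]=[CH:6]/[CH:7]=[CH2:5].COC(=O)[C:2](F)=[CH2:9]>>COC(=O)[C@@:2]1(F)[C@H:8](Cl)[CH:6]=[CH:7][CH2:5][CH2:9]1`, and the approach treated is the exo one. The drawn structures fix what has to happen. C5-C9 forms between the two methylene ends. C8-C2 forms between the carbon that bears chlorine and the carbon that bears both fluorine and the ester group. C5-C7 drops to a single bond, C6-C8 drops to a single bond and C9-C2 drops to a single bond, while C7-C6 rises to a double bond. The product `COC(=O)[C@:2]1(F)[CH2:9][CH2:5][CH:7]=[CH:6][C@H:8]1Cl` is a cyclohexene in which the two substituted carbons, C2 and C8, are neighbours and both are stereocentres.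

The saddle point and the minima on both sides were optimised at B3LYP-D3(BJ)/def2-SVP in the gas phase; every other level discussed below enters as a single point on those geometries. What this case can show is therefore limited to one matter. How high is the barrier of this one step when it is evaluated at each of the available levels? What does each of them give for the reaction energy? By how much does each barrier differ from that of the geometry's own level?

A convention comes before the values: energies are given in electronic energy at B3LYP-D3(BJ)/def2-SVP in the gas phase, unless something else is named, and a barrier is counted from the separated molecules. For the barrier, on the geometries optimised at B3LYP-D3(BJ)/def2-SVP, the saddle point's and those of the minima on both sides, the barrier in electronic energy above the separated molecules in the gas phase comes to 10.7 kcal/mol at B3LYP-D3(BJ)/def2-SVP, 12.5 kcal/mol at PBE0-D3(BJ)/def2-TZVP, 17.9 kcal/mol at ωB97X-D/6-311+G(d,p) and 15.9 kcal/mol at ωB97X-D/def2-SVP.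

The reaction energies are treated separately. The geometry's own level yields a reaction energy in electronic energy between the separate, relaxed molecules of the two sides at B3LYP-D3(BJ)/def2-SVP in the gas phase that comes to -46.3 kcal/mol. The single point taken next returns a reaction energy in electronic energy between the separate, relaxed molecules of the two sides at PBE0-D3(BJ)/def2-TZVP//B3LYP-D3(BJ)/def2-SVP in the gas phase that comes to -48.1 kcal/mol. After it, the calculation finds a reaction energy in electronic energy between the separate, relaxed molecules of the two sides at ωB97X-D/6-311+G(d,p)//B3LYP-D3(BJ)/def2-SVP in the gas phase that comes to -47.9 kcal/mol. The remaining single point has a reaction energy in electronic energy between the separate, relaxed molecules of the two sides at ωB97X-D/def2-SVP//B3LYP-D3(BJ)/def2-SVP in the gas phase that comes to -52.5 kcal/mol.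

There remain the differences in the barrier, taken in the same order of levels and always against the level of the geometries. To begin, set against B3LYP-D3(BJ)/def2-SVP, PBE0-D3(BJ)/def2-TZVP//B3LYP-D3(BJ)/def2-SVP raises the barrier, counted from the separated molecules, by 1.8 kcal/mol, both in electronic energy in the gas phase. Next, set against B3LYP-D3(BJ)/def2-SVP, ωB97X-D/6-311+G(d,p)//B3LYP-D3(BJ)/def2-SVP raises the barrier, counted from the separated molecules, by 7.2 kcal/mol, both in electronic energy in the gas phase. Finally, set against B3LYP-D3(BJ)/def2-SVP, ωB97X-D/def2-SVP//B3LYP-D3(BJ)/def2-SVP raises the barrier, counted from the separated molecules, by 5.2 kcal/mol, both in electronic energy in the gas phase.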